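Of the two new carbon-carbon bonds in this step, which one is shorter at the transition state? I write the reaction down: `COc1c(cc(C(=O)/[CH:4]=[CH:1]/c2cnc[nH]2)cc1OC)OC.[cH:5]1[cH:8][cH:6]o[cH:3]1>>[C@@H:3]12[CH:5]=[CH:8][C@@H:6]([C@H:4](C(c3cc(OC)c(OC)c(OC)c3)=O)[C@H:1]1c1[nH]cnc1)O2`. As drawn, the step is a Diels-Alder reaction. Now I read the drawing, atom by atom. In the substrate, C4 and C1 are the alkene carbons. C4 carries the carbonyl group, and that carbonyl is attached to a benzene ring with three methoxy groups. C1 carries a five-membered ring with two nitrogens. In the furan, C3 and C6 are bonded to the ring oxygen, and C5 and C8 complete the ring. C1-C3 forms. C4-C6 forms. C4-C1 becomes a single bond. C3-C5 turns into a single bond, and so does C8-C6. C5-C8 rises to a double bond. In the product, the oxygen bridges C3 and C6. The charges and the Wiberg bond orders are from GFN2-xTB. I have my questions now. How long are the new bonds at the saddle point? How far has each bond changed there? Which partner gives up charge? What is the barrier, and where does the step finish?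

I take the distances and settle my opening question. C4-C6 at the transition state, 2.16 Å, is longer than C1-C3, 2.07 Å. I set these beside the finished bonds, with C1-C3 at 1.57 Å at the path's end and C4-C6 measuring 1.57 Å in the path's last minimum. Next, the new bonds at the transition state. I find a bond order of 0.38 for C1-C3 at the saddle and a bond order of 0.32 for C4-C6. The alkene bond of the substrate shows a bond order of 1.38 for C4-C1. In the furan ring I read a bond order of 1.29 for C3-C5, a bond order of 1.56 for C5-C8 and a bond order of 1.31 for C8-C6. Now the charge question. The furan has given up electron density at the transition state, and the substrate has taken up electron density at the transition state. On to the energies. OrbMol v2 (a neural network potential) produced structures and energies. The potential imitates ωB97M-V with def2-TZVPD. A small network taught on related steps at the potential's target DFT level corrected both geometries and energies. Counting starts at the complex of both partners, in gas-phase electronic energy. For the height of the step, the calculation returns a barrier of 26.2 kcal/mol. For where the step finishes, I note a reaction energy of -4.1 kcal/mol between the two end minima. The barrier is counted from a single conformer and arrangement of the partners, and a lower one may exist. The carbonyl group on the alkene lies away from the diene (exo), and the other approach is not told here.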